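I begin with what the two paths share. Both start from the same pair of molecules, `c1ccc([N-:2][N+:9]#[CH:1])cc1` and `CS(=O)(=O)[C:3](C)=[CH2:4]`. I read the atoms off. C1 is the terminal carbon of the chain, N9 is the middle nitrogen, and N2 is the nitrogen that bears the phenyl ring. C3 carries the methyl group and the methylsulfonyl group. C4 is the methylene end. Both paths join the pair into a five-membered ring. In both, C1-N9 drops from a triple to a double bond, and C3-C4 drops from a double to a single bond. C1 and N2 must each find one end of that old double bond.

That choice is the fork. I write out the substituted carbon at carbon path: `c1ccc([N-:2][N+:9]#[CH:1])cc1.CS(=O)(=O)[C:3](C)=[CH2:4]>>CS(=O)(=O)[C@:3]1(C)[CH:1]=[N:9][N:2](c2ccccc2)[CH2:4]1`. Here C1-C3 and N2-C4 form. Walking round the new ring from C3, I meet C1, N9, N2 and C4. Now the substituted carbon at nitrogen path: `c1ccc([N-:2][N+:9]#[CH:1])cc1.CS(=O)(=O)[C:3](C)=[CH2:4]>>CS(=O)(=O)[C@@:3]1(C)[N:2](c2ccccc2)[N:9]=[CH:1][CH2:4]1`. Here C1-C4 and N2-C3 form. Walking round from C3 this time, I meet N2, N9, C1 and C4. The atoms are the same. Only the pairing differs.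

I fix my terms for the transition states: the bond orders are of Wiberg's kind, in the IAO basis and the charges are IAO charges, at B3LYP-D3(BJ)/def2-SVP. Now I set out what is open. How far has each new bond come in each path? How high is each barrier? What separates the two transition states?

I take the substituted carbon at carbon path. In both paths the reacting atoms form a ring of five atoms at the transition state. How do its two new bonds compare? C1-C3 and N2-C4 are about equally far along at the transition state of the substituted carbon at carbon path. On the two carbons of the old double bond I read -0.22 e on C3 at the transition state of the substituted carbon at carbon path and -0.28 e on C4.

I turn to the substituted carbon at nitrogen path and ask the same question. At the transition state of the substituted carbon at nitrogen path, C1-C4 is further along than N2-C3. On the same two carbons I read -0.27 e on C4 at the transition state of the substituted carbon at nitrogen path and -0.23 e on C3.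

Now the energies. The setting, unless another is named: electronic energy, ωB97M-V/def2-TZVP//B3LYP-D3(BJ)/def2-SVP, the gas phase, with a barrier measured from the separated molecules. I set the two barriers side by side. From the substituted carbon at carbon path to the substituted carbon at nitrogen path the barrier in electronic energy above the separated molecules at ωB97M-V/def2-TZVP//B3LYP-D3(BJ)/def2-SVP in the gas phase goes up by 1.2 kcal/mol, from 2.2 kcal/mol to 3.4 kcal/mol. I write the verdict down: the substituted carbon at carbon path is favoured over the substituted carbon at nitrogen path, of the paths computed.

What separates the two transition states? I start with the balance between the two new bonds. The synchronicity at the transition state of the substituted carbon at carbon path, 0.98, is larger than that at the transition state of the substituted carbon at nitrogen path, 0.65. Next I ask about the overall progress of each path. The two paths are about the same in the mean share of their change in bond order that the two forming bonds have made, the charge on C1 and the charge on N2, all at the transition state. Where do the saddle points stand on their paths? The transition state is early in both paths.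

I move on to the two products. The reaction energy in electronic energy between the separate, relaxed molecules of the two sides at ωB97M-V/def2-TZVP//B3LYP-D3(BJ)/def2-SVP in the gas phase on the substituted carbon at nitrogen path, -68.5 kcal/mol, is higher than that on the substituted carbon at carbon path, -70.2 kcal/mol. I close with the barriers at the level used for the geometries. The barrier in electronic energy above the separated molecules at B3LYP-D3(BJ)/def2-SVP in the gas phase on the substituted carbon at carbon path, -3.3 kcal/mol, and that on the substituted carbon at nitrogen path, -3.5 kcal/mol, are about the same.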